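I start with the ring of five reacting atoms at the saddle point of `C=CC[N+:9](=[CH2:6])[O-:8].CCC[CH:3]=[CH2:2]>>C=CC[N:9]1[CH2:6][CH2:2][C@H:3](CCC)[O:8]1`: N9, C6, C2, C3 and O8. As drawn, from left to right, this step is a 1,3-dipolar cycloaddition of a nitrone to an alkene. Now I read the drawing. In `C=CC[N+:9](=[CH2:6])[O-:8]`, N9 carries the positive charge and O8 the negative one. C6 is the methylene end, double-bonded to N9. In `[CH2:2]=[CH:3]CCC`, C2 is the methylene end of the alkene and C3 bears the propyl group. Two bonds form: C6-C2 and O8-C3. C6-N9 drops to a single bond. C2-C3 drops to a single bond. The shape at the saddle point is endo, with propyl as the reference group.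

I fix one set of geometries. The saddle point and the minima on both sides are optimised at B3LYP-D3(BJ)/def2-SVP. Every other level I use is a single point on those geometries. Two questions stand open. How high is the barrier at the geometry's own level? How far does that number differ from level to level?

What follows is electronic energy at B3LYP-D3(BJ)/def2-SVP in the gas phase, with each barrier counted from the separated molecules, wherever nothing else is named. I take the barrier now, and the calculation gives a 7.1 kcal/mol barrier above the separated molecules, in electronic energy at B3LYP-D3(BJ)/def2-SVP in the gas phase. For the whole step I write down a reaction energy that comes to -33.6 kcal/mol between the separate, relaxed molecules of the two sides, in electronic energy at B3LYP-D3(BJ)/def2-SVP in the gas phase. These are my two starting numbers.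

Now the single points. I begin with B3LYP/6-31G(d). The saddle point has a 13.3 kcal/mol barrier above the separated molecules, in electronic energy at B3LYP/6-31G(d)//B3LYP-D3(BJ)/def2-SVP in the gas phase. The step has a reaction energy that comes to -30.2 kcal/mol between the separate, relaxed molecules of the two sides, in electronic energy at B3LYP/6-31G(d)//B3LYP-D3(BJ)/def2-SVP in the gas phase. Going from B3LYP-D3(BJ)/def2-SVP to B3LYP/6-31G(d)//B3LYP-D3(BJ)/def2-SVP, in electronic energy in the gas phase, raises the barrier, counted from the separated molecules, by 6.2 kcal/mol.

Next comes M06-2X/6-31G(d), on the same basis set. I note an 8.6 kcal/mol barrier above the separated molecules, in electronic energy at M06-2X/6-31G(d)//B3LYP-D3(BJ)/def2-SVP in the gas phase. Beside it I note a reaction energy that comes to -44.3 kcal/mol between the separate, relaxed molecules of the two sides, in electronic energy at M06-2X/6-31G(d)//B3LYP-D3(BJ)/def2-SVP in the gas phase. Going from B3LYP-D3(BJ)/def2-SVP to M06-2X/6-31G(d)//B3LYP-D3(BJ)/def2-SVP, in electronic energy in the gas phase, raises the barrier, counted from the separated molecules, by 1.5 kcal/mol.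

Now PBE0-D3(BJ)/def2-SVP, which shares its basis set with the geometry's own level. This saddle point has a 5.9 kcal/mol barrier above the separated molecules, in electronic energy at PBE0-D3(BJ)/def2-SVP//B3LYP-D3(BJ)/def2-SVP in the gas phase. The step has a reaction energy that comes to -41.1 kcal/mol between the separate, relaxed molecules of the two sides, in electronic energy at PBE0-D3(BJ)/def2-SVP//B3LYP-D3(BJ)/def2-SVP in the gas phase. Going from B3LYP-D3(BJ)/def2-SVP to PBE0-D3(BJ)/def2-SVP//B3LYP-D3(BJ)/def2-SVP, in electronic energy in the gas phase, lowers the barrier, counted from the separated molecules, by 1.2 kcal/mol.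

One name remains, on two basis sets. I take ωB97X-D/6-311+G(d,p) first. I write down a 12.2 kcal/mol barrier above the separated molecules, in electronic energy at ωB97X-D/6-311+G(d,p)//B3LYP-D3(BJ)/def2-SVP in the gas phase. Beside it goes a reaction energy that comes to -35.7 kcal/mol between the separate, relaxed molecules of the two sides, in electronic energy at ωB97X-D/6-311+G(d,p)//B3LYP-D3(BJ)/def2-SVP in the gas phase. Going from B3LYP-D3(BJ)/def2-SVP to ωB97X-D/6-311+G(d,p)//B3LYP-D3(BJ)/def2-SVP, in electronic energy in the gas phase, raises the barrier, counted from the separated molecules, by 5.1 kcal/mol.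

Then ωB97X-D/def2-TZVP. The saddle point has a 13.7 kcal/mol barrier above the separated molecules, in electronic energy at ωB97X-D/def2-TZVP//B3LYP-D3(BJ)/def2-SVP in the gas phase. The step has a reaction energy that comes to -34.6 kcal/mol between the separate, relaxed molecules of the two sides, in electronic energy at ωB97X-D/def2-TZVP//B3LYP-D3(BJ)/def2-SVP in the gas phase. Going from B3LYP-D3(BJ)/def2-SVP to ωB97X-D/def2-TZVP//B3LYP-D3(BJ)/def2-SVP, in electronic energy in the gas phase, raises the barrier, counted from the separated molecules, by 6.6 kcal/mol.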